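`CC(C)[C@@:4]1(C)[C:9](C)=[CH:6][C:2]1=O`

Start with what sits on the carbons that matter. C4 carries a methyl group and an isopropyl group, and its other two bonds go to C2 and C9. Those four partners are all different, and C4 is the one stereocentre in the molecule as drawn. Next to it, C9 carries a methyl group of its own. C6 carries a single hydrogen. C2 carries the ketone oxygen and no other group.

The reactant, `CC1=CC(=O)[C@@]1(C)C(C)C`, is a small ring ketone with four carbons in the ring and one carbon-carbon double bond inside it. With labels on, it reads `CC(C)[C@@:4]1(C)[C:9](C)=[CH:6][C:2]1=O`. Walking round the ring from the carbonyl carbon, you pass C4, then C9, then C6, and arrive back at C2. The ring double bond lies between C9 and C6.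

Heat or no heat, the drawing tells you what has to change. The ring opens where the carbonyl carbon meets the carbon with the two alkyl groups: C2-C4 breaks. In the same step C2-C6 rises to a double bond, C9-C4 rises to a double bond, and C6-C9 drops to a single bond. The four carbons stay joined as one chain, running C4, C9, C6, C2.

The product, `C/C(C=C=O)=C(\C)C(C)C`, is that open chain, labelled `CC(C)/[C:4](C)=[C:9](/C)[CH:6]=[C:2]=O`. Every group stays on the carbon it started on. C2 stands at the end of the chain, doubly bonded to both C6 and the oxygen. C6 keeps its hydrogen, and C9 keeps its methyl group. C4 keeps its methyl and isopropyl groups, and as drawn in the product it has three partners and is no stereocentre. The new alkene has a set geometry as drawn: the isopropyl group on C4 stands on the same side as C6, and the methyl group on C4 on the same side as the methyl group on C9.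

This reaction's class has a card, which rests on 35 reactions of our own computing; each is, as drawn, an electrocyclic ring opening of a cyclobutenone to a vinylketene, and has a path that joins its two ends; all of them lie outside the larger kinds of reactant in this class, and have an alkyl group as their varied group. At ωB97M-V/def2-TZVP//B3LYP-D3(BJ)/def2-SVP in the gas phase, all energies are electronic; a barrier counts from the minimum at the reactant end of the path. From 25.5 kcal/mol to 37.3 kcal/mol run the middle eight tenths of the card's barriers; the median of all is 31.8 kcal/mol. How far such an estimate carries, the members show: left out in turn and given the median of the others, they are missed by 3.9 kcal/mol on the mean; for 34% of them the estimate lies within two kcal/mol. Left out in its turn, this reaction is given 31.6 kcal/mol. The calculation gives a barrier of 32.5 kcal/mol. Among the card's barriers this one lies inside the span that holds eight of ten. The estimate is 0.9 kcal/mol too low; this miss is smaller than the card's mean error, 3.9 kcal/mol. At the saddle point, C2-C4: between 2.10 Å and 2.17 Å in eight of ten of the card's reactions, 2.12 Å by the card's estimate, 2.16 Å in the calculation. As judged by how far its bonds have changed, the saddle point is late.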